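The methoxycarbonyloxy member: `COC(=O)O[C:5]1=[C:9](C)[CH2:1][S@@:7](=O)[O:4][CH2:8]1>>COC(=O)O[C:5]([C:9](C)=[CH2:1])=[CH2:8].O=[S:7]=[O:4]`

The methoxycarbonyl member: `COC(=O)[C:5]1=[C:9](C)[CH2:1][S@:7](=O)[O:4][CH2:8]1>>COC(=O)[C:5]([C:9](C)=[CH2:1])=[CH2:8].O=[S:7]=[O:4]`

Taken from left to right as drawn, each of the two reactions is a retro-hetero-Diels-Alder loss of sulfur dioxide from a sultine to a diene.

Same in both members: the left-hand side is one molecule, a ring of six atoms running C1, S7, O4, C8, C5, C9, with a methyl group on C9 and a further oxygen on S7 outside the ring. The right-hand side is two molecules, sulfur dioxide and an open-chain diene whose carbon chain reads C1, C9, C5, C8. Gone on the right-hand side: C1-S7 and C8-O4, which both break. New on the right-hand side: C1-C9 rises to a double bond, C5-C8 rises to a double bond, and O4-S7 rises to a double bond. C9-C5, the ring's double bond on the left-hand side, drops to a single bond.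

Now the one change. The methoxycarbonyloxy member has a methoxycarbonyloxy group on C5, bound through an oxygen atom; the methoxycarbonyl member has a methoxycarbonyl group on C5, bound through its carbonyl carbon. On both sides of each reaction the group stands directly on C5, an atom whose bonds change: C5 is the atom shared by C9-C5 and C5-C8. On the right-hand side the group belongs to the diene, and sulfur dioxide carries none of it.

In the solvent model no structure is relaxed again: reactants and products stand as optimised in the gas phase; lower means further towards the negative; at 1.0 kcal/mol or less apart, two reaction energies are too close to call; right-hand side less left-hand side, taken between the separate, relaxed molecules of the two sides: that is either member's reaction energy; the four reaction energies are electronic energies, computed at B3LYP-D3(BJ)/def2-SVP.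

For the reaction energy in the gas phase the calculation returns 15.2 kcal/mol for the methoxycarbonyloxy member and 16.9 kcal/mol for the methoxycarbonyl member: the methoxycarbonyloxy member is lower in reaction energy by 1.7 kcal/mol.

In a conductor-like polarizable continuum model of toluene, 16.0 kcal/mol is computed as the reaction energy of the methoxycarbonyloxy member, 17.3 kcal/mol as that of the methoxycarbonyl member; the difference comes to 1.3 kcal/mol, and the lower value belongs to the methoxycarbonyloxy member.

The methoxycarbonyl member's reaction energy less the methoxycarbonyloxy member's equals the energy of an exchange on paper, in which the methoxycarbonyl member's reaction runs forwards and the methoxycarbonyloxy member's backwards.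

Between the gas phase and the conductor-like model of toluene the shifts in reaction energy are +0.8 kcal/mol for the methoxycarbonyloxy member, +0.4 kcal/mol for the methoxycarbonyl member; that takes the difference from +1.7 kcal/mol to +1.3 kcal/mol: a change of 0.4 kcal/mol.

For this class the count runs over 306 pairs, which draw on 266 reactions: the median shift of a reaction energy is 0.4 kcal/mol in size, the median change of a difference 0.2 kcal/mol; eight in ten differences change by 0.4 kcal/mol or less; a lower member is named in the gas phase in 159 pairs; in the conductor-like model of toluene that member stays lower in 148, gives way in none, and the call is too close in 11; this pair is one of the pairs counted for the class.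

Looking ahead to the next pair of this class, the difference in the conductor-like model of toluene can be put equal to the one in the gas phase, a rule that is off by 0.4 kcal/mol or less eight times out of ten; the ranking is kept in 148 of 159 ranked pairs; one reaction energy alone shifts by 0.4 kcal/mol in the median, at least double the 0.2 kcal/mol of a difference; the accuracy of the continuum model is not what these counts test.

This pair's own difference changes by 0.4 kcal/mol between the two settings, within the rule's 0.4 kcal/mol; and the methoxycarbonyloxy member keeps the lower reaction energy from the gas phase to the conductor-like model of toluene.

How often such an estimate holds was counted on some computed cases of the class; for further cases it may hold less often.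

The def2-SVP basis is too small for the bonds of oxidised sulfur. With the geometries unchanged, a better level, ωB97M-V/def2-TZVP, gives gas-phase reaction energies of +9.7 kcal/mol for the methoxycarbonyloxy member and +10.6 kcal/mol for the methoxycarbonyl member.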